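Student: Which bonds change in this step, and what does each reacting atom carry at the end of it?

Tutor: Start from the groups that sit on the reacting atoms, as drawn in `CC(=O)OC[C@:3]12[CH:1]=[CH:11][C@H:8]([CH2:4][CH2:7]1)[C:2](C#N)=[C:5]2C#N>>CC(=O)OC[c:3]1[cH:1][cH:11][cH:8][c:2](C#N)[c:5]1C#N.[CH2:4]=[CH2:7]`. C3 carries an acetoxymethyl group, C8 carries one hydrogen, and C2 and C5 each carry a cyano group.

As drawn, from left to right, this step is a retro-Diels-Alder loss of an alkene from a bicyclooctadiene to an arene.

The reactant has two bridgehead carbons, C3 and C8, joined by three bridges of two carbons each. One bridge is C1-C11, a double bond with one hydrogen on each carbon; C1 is the end attached to C3, and C11 is the end attached to C8. The second bridge is C2-C5, also a double bond, and it holds the two cyano groups. C5 is the end attached to C3, so one cyano group stands next to the carbon with the acetoxymethyl group, and C2 is the end attached to C8. The third bridge is saturated: C4 and C7 are two methylene carbons joined by a single bond, with C7 attached to C3 and C4 attached to C8.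

Two bonds break, C3-C7 and C8-C4, and each of them joins a bridgehead to the saturated bridge. That bridge leaves as ethylene, `[CH2:4]=[CH2:7]`, and C4-C7 rises to a double bond. The bonds C3-C1, C3-C5, C11-C8 and C8-C2 gain double-bond character, while C1-C11 and C2-C5 become ring bonds of the arene. No bond of the ester group or of the cyano groups is among the changes. What is new in `CC(=O)OC[c:3]1[cH:1][cH:11][cH:8][c:2](C#N)[c:5]1C#N` is a six-membered benzene ring of C3, C1, C11, C8, C2 and C5, with the acetoxymethyl group on C3, the cyano groups on C5 and C2, and one hydrogen on each of C1, C11 and C8.

In this class one molecule passes through the saddle point; level, geometries and harmonic frequencies: B3LYP-D3(BJ)/def2-SVP; an ideal gas, 298.15 K, 1 atm; barriers count from the reactant at its lowest located minimum. Added here are the changes in zero-point energy and thermal enthalpy and the entropy term, which is minus the temperature times the change in entropy. The barrier goes from 30.4 kcal/mol in electronic energy to 27.0 kcal/mol in free energy: by -3.4 kcal/mol. By itself the entropy term is -1.2 kcal/mol: on one molecule's way to the saddle point, translation and nearly all rotation stay as they were. 113 reactions counted for the class: a median correction of -3.0 kcal/mol, four in five between -3.4 kcal/mol and -2.7 kcal/mol; here it lies at the lower end of that range. A margin of 0.4 kcal/mol around the electronic barrier less 3.0 kcal/mol took in at least four in five of these reactions: keep it for a further reaction. For this reaction the median correction gives 27.4 kcal/mol, the computed barrier 27.0 kcal/mol: a gap of 0.4 kcal/mol, inside the margin.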